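The isopropyl member: `CC(C)[C:1]1=[C:10](Cl)[C:7](=[O:3])[C:2](=[O:5])[O:4]1>>CC(C)[C:1]([C:10](Cl)=[C:7]=[O:3])=[O:4].[C-:2]#[O+:5]`. The methoxycarbonyloxy member: `COC(=O)O[C:1]1=[C:10](Cl)[C:7](=[O:3])[C:2](=[O:5])[O:4]1>>COC(=O)O[C:1]([C:10](Cl)=[C:7]=[O:3])=[O:4].[C-:2]#[O+:5]`. One class holds both reactions shown: taken from left to right as drawn, either one is a loss of carbon monoxide from a furan-2,3-dione to an alpha-oxoketene.

Same in both members: the left-hand side is one molecule, a five-membered ring running C1, C10, C7, C2, O4 and back to C1, with a double bond between C10 and C1, chlorine on C10, and carbonyl oxygens O3 on C7 and O5 on C2. The right-hand side is two molecules, an open-chain alpha-oxoketene and carbon monoxide. O4-C2 and C2-C7 break, so the ring is open and C2 with O5 stands apart as carbon monoxide. No pair of atoms unbonded on the left is bonded on the right. O4-C1 rises to a double bond, and C1 is now a carbonyl carbon. C7-C10 rises to a double bond, giving the ketene unit C10, C7, O3. C10-C1 drops to a single bond. C2-O5 rises to a triple bond. The one changed group is the one on C1: the isopropyl member has an isopropyl group, attached through its central carbon; the methoxycarbonyloxy member has a methoxycarbonyloxy group, attached through an oxygen. On both sides of each reaction, this group sits directly on C1, an atom whose bonds change.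

In the solvent model no structure is relaxed again: reactants and products stand as optimised in the gas phase; lower means further towards the negative; at 1.0 kcal/mol or less apart, two reaction energies are too close to call; neither the kind of energy nor the level changes: each number is an electronic reaction energy at B3LYP-D3(BJ)/def2-SVP; a reaction energy is, for both members, the difference between the separate, relaxed molecules of the two sides, left-hand side subtracted from right-hand side. In the gas phase, 25.3 kcal/mol is computed as the reaction energy of the isopropyl member, 13.3 kcal/mol as that of the methoxycarbonyloxy member, so that the methoxycarbonyloxy member lies 12.0 kcal/mol lower. The isopropyl member's reaction energy in a conductor-like polarizable continuum model of toluene amounts to 26.6 kcal/mol, the methoxycarbonyloxy member's to 13.7 kcal/mol, so that the methoxycarbonyloxy member lies 12.9 kcal/mol lower. Run the methoxycarbonyloxy member's reaction forwards and the isopropyl member's backwards, on paper: the energy of that exchange is the methoxycarbonyloxy member's reaction energy less the isopropyl member's. From the gas phase to the conductor-like model of toluene, +1.3 kcal/mol is the shift of the isopropyl member's reaction energy and +0.4 kcal/mol that of the methoxycarbonyloxy member's; the difference was -12.0 kcal/mol and becomes -12.9 kcal/mol: a change of 0.9 kcal/mol. Within the class (341 counted pairs from 235 reactions), by size, reaction energies shift by 0.9 kcal/mol in the median and differences change by 0.2 kcal/mol; eight in ten differences change by no more than 0.5 kcal/mol; a lower member can be named in the gas phase in 196 pairs: in the conductor-like model of toluene the same member is lower in 190, the other in none, and the call is too close in 6; this pair is part of that count. Given a further pair from this class, take the difference as it stands in the gas phase and use that value in the conductor-like model of toluene: eight pairs out of ten stay within 0.5 kcal/mol; the lower member stays the lower in 190 of 196 pairs that can be ranked; for a single reaction energy the median shift is 0.9 kcal/mol, two times the difference's 0.2 kcal/mol or more; the 0.5 kcal/mol reflects how the differences scatter, not how accurate the continuum model is. In this pair the difference changes by 0.9 kcal/mol, outside the rule's 0.5 kcal/mol; in the gas phase as in the conductor-like model of toluene, the lower reaction energy belongs to the methoxycarbonyloxy member.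

How often such an estimate holds was counted on some computed cases of the class; for further cases it may hold less often.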